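The question is how high the barrier of the step `O=[C:4]1[C@@H:10]2[CH:5]=[CH:7][C@:1](C(F)(F)F)([O:8]1)[CH:9]=[C:2]2CO>>O=[C:4]=[O:8].OC[c:2]1[cH:10][cH:5][cH:7][c:1](C(F)(F)F)[cH:9]1` lies, and how far that number moves with the starting point of the count, the level of theory and the medium.

In the reactant, C1 carries the trifluoromethyl group and the ring oxygen O8. C10 carries a hydrogen and the carbonyl carbon C4, and C2, next to C10, carries the hydroxymethyl group. C4 and O8 thus form the bridge between C10 and C1. The bonds that must break are C10-C4 and C1-O8, whereupon C4 and O8 leave as carbon dioxide and the remaining ring carbons form a benzene ring.

As drawn, from left to right, this step is a retro-Diels-Alder loss of carbon dioxide from the bicyclic adduct of a 2-pyrone and an alkyne.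

The forecaster pictured both bonds breaking in one concerted motion. The forecaster reasoned that the products should lie below the reactant because they gain a benzene ring and the double bonds of carbon dioxide. It argued that the barrier depended on how unevenly the two bonds broke and how much of the ring had developed at the saddle point. The forecaster judged that the developing ring should keep the barrier down. It thought the trifluoromethyl group should oppose this only slightly. The hydroxymethyl group was expected to matter little.

For the numbers, barriers are counted from the reactant at its lowest located minimum; unless something else is named they are given in electronic energy, in the gas phase, at ωB97M-V/def2-TZVP//B3LYP-D3(BJ)/def2-SVP. The calculation gives the step a barrier in electronic energy above the reactant at its lowest located minimum at ωB97M-V/def2-TZVP//B3LYP-D3(BJ)/def2-SVP in the gas phase that comes to 20.2 kcal/mol. The blind forecast of 25.0 kcal/mol for the barrier in electronic energy above the reactant at its lowest located minimum at ωB97M-V/def2-TZVP//B3LYP-D3(BJ)/def2-SVP in the gas phase came out 4.8 kcal/mol too high.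

The reactant is one molecule, so the count has no separated partners to start from. A second zero is available, and from it the path shows a barrier in electronic energy above the minimum at the reactant end of the path at ωB97M-V/def2-TZVP//B3LYP-D3(BJ)/def2-SVP in the gas phase that comes to 20.2 kcal/mol.

Turning to the level of theory, keeping the structures of the saddle point and of the minima on both sides as B3LYP-D3(BJ)/def2-SVP gave them, the barrier in electronic energy above the reactant at its lowest located minimum in the gas phase is 14.7 kcal/mol at B3LYP-D3(BJ)/def2-SVP, 14.0 kcal/mol at B3LYP-D3(BJ)/6-31G(d), 21.3 kcal/mol at M06-2X/6-31G(d), 18.3 kcal/mol at ωB97X-D/6-311+G(d,p) and 20.2 kcal/mol at ωB97M-V/def2-TZVP. Staying with one functional, going from B3LYP-D3(BJ)/def2-SVP to B3LYP-D3(BJ)/6-31G(d)//B3LYP-D3(BJ)/def2-SVP, in electronic energy in the gas phase, moves the barrier, counted from the reactant at its lowest located minimum, by 0.7 kcal/mol, which counts as about the same. With the functional changed as well, going from B3LYP-D3(BJ)/def2-SVP to M06-2X/6-31G(d)//B3LYP-D3(BJ)/def2-SVP, in electronic energy in the gas phase, raises the barrier, counted from the reactant at its lowest located minimum, by 6.6 kcal/mol. With a third functional, going from B3LYP-D3(BJ)/def2-SVP to ωB97X-D/6-311+G(d,p)//B3LYP-D3(BJ)/def2-SVP, in electronic energy in the gas phase, raises the barrier, counted from the reactant at its lowest located minimum, by 3.6 kcal/mol.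

The medium comes last. With the polar continuum, going from the gas phase to a conductor-like polarizable continuum model of acetonitrile at B3LYP-D3(BJ)/def2-SVP, in electronic energy, lowers the barrier, counted from the reactant at its lowest located minimum, by 1.1 kcal/mol. The second acetonitrile treatment adds a further case: going from the gas phase to the SMD (solvation model based on density) continuum model of acetonitrile at B3LYP-D3(BJ)/def2-SVP, in electronic energy, moves the barrier, counted from the reactant at its lowest located minimum, by 0.8 kcal/mol, which counts as about the same. For toluene, going from the gas phase to a conductor-like polarizable continuum model of toluene at B3LYP-D3(BJ)/def2-SVP, in electronic energy, moves the barrier, counted from the reactant at its lowest located minimum, by 0.6 kcal/mol, which counts as about the same. The remaining model completes the series: going from the gas phase to the SMD (solvation model based on density) continuum model of toluene at B3LYP-D3(BJ)/def2-SVP, in electronic energy, moves the barrier, counted from the reactant at its lowest located minimum, by 0.4 kcal/mol, which counts as about the same.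

The step ends in products. The path shows a reaction energy of -56.1 kcal/mol in electronic energy between the minima at the two ends of the path at B3LYP-D3(BJ)/def2-SVP in the gas phase. It also shows a reaction energy of -48.7 kcal/mol in electronic energy between the minima at the two ends of the path at ωB97M-V/def2-TZVP//B3LYP-D3(BJ)/def2-SVP in the gas phase. The calculation adds a reaction energy of -43.9 kcal/mol in electronic energy between the separate, relaxed molecules of the two sides at ωB97M-V/def2-TZVP//B3LYP-D3(BJ)/def2-SVP in the gas phase. The blind forecast of -45.0 kcal/mol for the reaction energy in electronic energy between the separate, relaxed molecules of the two sides at ωB97M-V/def2-TZVP//B3LYP-D3(BJ)/def2-SVP in the gas phase came out 1.1 kcal/mol too low, which counts as a hit.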